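In `C[Si](C)(C)C[C:6]#[N+:1][N-:2][CH:3]=[CH2:9]>>C[Si](C)(C)C[C:6]1=[N:1][N:2]=[CH:3][CH2:9]1` the one bond that has to be made is C6-C9, and no bond breaks outright. Around it, C6-N1 goes from a triple to a double bond, N2-C3 rises to a double bond and C3-C9 drops to a single bond. C6 carries a methylene group bearing the trimethylsilyl group. The product has a five-membered ring. The step drawn here, read from left to right, is a 1,5-electrocyclisation of an N-vinyl nitrile imine.

If I want to plan around this ring closure, how high is the barrier? And when somebody quotes me that barrier, what exactly is being quoted: which kind of energy, which method, which surroundings? How far does the figure move with each of those choices?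

Start with a plain convention. Unless something else is named, an energy here is an electronic energy at ωB97M-V/def2-TZVP on geometries from B3LYP-D3(BJ)/def2-SVP in the gas phase, and a barrier is counted from the reactant at its lowest located minimum. Getting C6 and C9 bonded costs a 13.1 kcal/mol barrier in electronic energy above the reactant at its lowest located minimum at ωB97M-V/def2-TZVP//B3LYP-D3(BJ)/def2-SVP in the gas phase.

Now go through the kinds of energy, one at a time. Zero-point energy is the vibrational energy that a molecule keeps even at absolute zero. With that term included, the saddle point stands at a 12.3 kcal/mol barrier in electronic energy with zero-point energy above the reactant at its lowest located minimum at ωB97M-V/def2-TZVP//B3LYP-D3(BJ)/def2-SVP in the gas phase. Enthalpy is next, with an 11.7 kcal/mol barrier in enthalpy above the reactant at its lowest located minimum at ωB97M-V/def2-TZVP//B3LYP-D3(BJ)/def2-SVP in the gas phase. Free energy comes in as a 13.8 kcal/mol barrier in free energy (harmonic, 1 atm) above the reactant at its lowest located minimum at ωB97M-V/def2-TZVP//B3LYP-D3(BJ)/def2-SVP in the gas phase. Changing the standard state gives a 13.8 kcal/mol barrier in free energy (harmonic, 1 M) above the reactant at its lowest located minimum at ωB97M-V/def2-TZVP//B3LYP-D3(BJ)/def2-SVP in the gas phase. A different treatment of the low modes gives a 13.2 kcal/mol barrier in free energy (low modes after Grimme, 1 atm) above the reactant at its lowest located minimum at ωB97M-V/def2-TZVP//B3LYP-D3(BJ)/def2-SVP in the gas phase. With both changes made, the calculation has a 13.2 kcal/mol barrier in free energy (low modes after Grimme, 1 M) above the reactant at its lowest located minimum at ωB97M-V/def2-TZVP//B3LYP-D3(BJ)/def2-SVP in the gas phase.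

Now leave the structures alone and change only the method. Keeping the structures of the saddle point and of the minima on both sides as B3LYP-D3(BJ)/def2-SVP gave them, the barrier in electronic energy above the reactant at its lowest located minimum in the gas phase is 16.7 kcal/mol at B3LYP-D3(BJ)/def2-SVP, 14.6 kcal/mol at B3LYP/6-31G(d), 15.4 kcal/mol at B3LYP-D3(BJ)/def2-TZVP, 15.5 kcal/mol at M06-2X/6-31G(d) and 13.1 kcal/mol at ωB97M-V/def2-TZVP. Taking the methods one at a time, going from B3LYP-D3(BJ)/def2-SVP to B3LYP/6-31G(d)//B3LYP-D3(BJ)/def2-SVP, in electronic energy in the gas phase, lowers the barrier, counted from the reactant at its lowest located minimum, by 2.1 kcal/mol. In the same way, going from B3LYP-D3(BJ)/def2-SVP to B3LYP-D3(BJ)/def2-TZVP//B3LYP-D3(BJ)/def2-SVP, in electronic energy in the gas phase, lowers the barrier, counted from the reactant at its lowest located minimum, by 1.3 kcal/mol. The last comparison is this one: going from B3LYP-D3(BJ)/def2-SVP to M06-2X/6-31G(d)//B3LYP-D3(BJ)/def2-SVP, in electronic energy in the gas phase, lowers the barrier, counted from the reactant at its lowest located minimum, by 1.2 kcal/mol.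

Last comes a solvent around the molecule. Going from the gas phase to a conductor-like polarizable continuum model of acetonitrile at B3LYP-D3(BJ)/def2-SVP, in electronic energy, moves the barrier, counted from the reactant at its lowest located minimum, by 0.7 kcal/mol, which counts as about the same, and going from the gas phase to the SMD (solvation model based on density) continuum model of acetonitrile at B3LYP-D3(BJ)/def2-SVP, in electronic energy, moves the barrier, counted from the reactant at its lowest located minimum, by 0.6 kcal/mol, which counts as about the same. For the second solvent, going from the gas phase to a conductor-like polarizable continuum model of toluene at B3LYP-D3(BJ)/def2-SVP, in electronic energy, moves the barrier, counted from the reactant at its lowest located minimum, by 0.4 kcal/mol, which counts as about the same, and going from the gas phase to the SMD (solvation model based on density) continuum model of toluene at B3LYP-D3(BJ)/def2-SVP, in electronic energy, moves the barrier, counted from the reactant at its lowest located minimum, by 0.0 kcal/mol, which counts as about the same.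

Where does the step lead once the ring is shut? The closure shows a -36.1 kcal/mol reaction energy in electronic energy between the minima at the two ends of the path at B3LYP-D3(BJ)/def2-SVP in the gas phase. The step ends at a -47.0 kcal/mol reaction energy in electronic energy between the minima at the two ends of the path at ωB97M-V/def2-TZVP//B3LYP-D3(BJ)/def2-SVP in the gas phase.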